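Two bonds have to be made in `C[N+:3](=[CH2:2])[N-:1]C(=O)C(F)(F)F.Fc1ccc([C:7]#[CH:9])cc1>>C[N:3]1[CH2:2][CH:9]=[C:7](c2ccc(F)cc2)[N:1]1C(=O)C(F)(F)F`: C2-C9 and N1-C7. Of the bonds already present, C2-N3 drops to a single bond, and C9-C7, drawn triple among the reactants, is drawn double in the product. The step drawn here, read from left to right, is a 1,3-dipolar cycloaddition of an azomethine imine to an alkyne.

In the dipole, N3 carries the formal positive charge and a methyl group, and C2 is the methylene end attached to it. N1 carries the formal negative charge and the trifluoroacetyl group, and it is bonded to N3. In the alkyne, C7 bears the fluorinated benzene ring, while C9 bears a hydrogen atom. The methylene end thus joins the hydrogen-bearing alkyne carbon, and N1 joins the ring-bearing one. The two nitrogen atoms stay bonded to each other, so a ring closes: in the product, C2, C9, C7, N1 and N3 make up a five-membered ring, and the formal charges are gone.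

The saddle point and the minima on both sides were optimised at B3LYP-D3(BJ)/def2-SVP, and every other level named below is a single point on those structures. Two questions are open for this one saddle point. How far does the barrier differ from level to level? And how high is it at each of them?

Unless something else is named, barriers are counted from the separated molecules and given in electronic energy, in the gas phase, at B3LYP-D3(BJ)/def2-SVP. With the functional kept and the basis set changed, set against B3LYP-D3(BJ)/def2-SVP, B3LYP-D3(BJ)/def2-TZVP//B3LYP-D3(BJ)/def2-SVP raises the barrier, counted from the separated molecules, by 4.4 kcal/mol; both barriers are in electronic energy in the gas phase. With the basis set kept and the functional changed, set against B3LYP-D3(BJ)/def2-SVP, PBE0-D3(BJ)/def2-SVP//B3LYP-D3(BJ)/def2-SVP moves the barrier, counted from the separated molecules, by 0.1 kcal/mol: the two values count as about the same; both barriers are in electronic energy in the gas phase. Two levels remain that differ from the geometry's own in both functional and basis set. For the first of these, set against B3LYP-D3(BJ)/def2-SVP, ωB97M-V/def2-TZVP//B3LYP-D3(BJ)/def2-SVP raises the barrier, counted from the separated molecules, by 7.6 kcal/mol; both barriers are in electronic energy in the gas phase. For the second, set against B3LYP-D3(BJ)/def2-SVP, ωB97X-D/6-311+G(d,p)//B3LYP-D3(BJ)/def2-SVP raises the barrier, counted from the separated molecules, by 6.2 kcal/mol; both barriers are in electronic energy in the gas phase.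

How high, then, is the barrier at each level? One set of structures, the saddle point and the minima on both sides as optimised at B3LYP-D3(BJ)/def2-SVP, gives a barrier in electronic energy above the separated molecules in the gas phase of 4.5 kcal/mol at B3LYP-D3(BJ)/def2-SVP, 8.9 kcal/mol at B3LYP-D3(BJ)/def2-TZVP, 4.4 kcal/mol at PBE0-D3(BJ)/def2-SVP, 12.1 kcal/mol at ωB97M-V/def2-TZVP and 10.7 kcal/mol at ωB97X-D/6-311+G(d,p).

What separates the two sides of the step? The starting point is a reaction energy of -59.7 kcal/mol at B3LYP-D3(BJ)/def2-SVP in the gas phase, in electronic energy, between the separate, relaxed molecules of the two sides. In the same sequence of levels, next comes a reaction energy of -50.3 kcal/mol at B3LYP-D3(BJ)/def2-TZVP//B3LYP-D3(BJ)/def2-SVP in the gas phase, in electronic energy, between the separate, relaxed molecules of the two sides. The sequence continues with a reaction energy of -68.5 kcal/mol at PBE0-D3(BJ)/def2-SVP//B3LYP-D3(BJ)/def2-SVP in the gas phase, in electronic energy, between the separate, relaxed molecules of the two sides. It closes with a reaction energy of -58.3 kcal/mol at ωB97M-V/def2-TZVP//B3LYP-D3(BJ)/def2-SVP in the gas phase, in electronic energy, between the separate, relaxed molecules of the two sides and a reaction energy of -58.5 kcal/mol at ωB97X-D/6-311+G(d,p)//B3LYP-D3(BJ)/def2-SVP in the gas phase, in electronic energy, between the separate, relaxed molecules of the two sides.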